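Start with the groups in the reaction as drawn: `CC(=O)[C:6]#[N+:9][N-:4]C.CCC[C:1]#[N:5]>>CCC[c:1]1[n:4](C)[n:9][c:6](C(C)=O)[n:5]1`. The step drawn here, read from left to right, is a 1,3-dipolar cycloaddition of a nitrile imine to a nitrile.

The nitrile imine `C[N-:4][N+:9]#[C:6]C(C)=O` offers a chain of three reacting atoms: C6, N9 and N4. At one end, C6 carries an acetyl group, attached through its carbonyl carbon. In the middle, N9 carries no group and is drawn with the formal positive charge. At the other end, N4 carries a methyl group and is drawn with the formal negative charge. C6 and N9 are joined by a triple bond as drawn, and N9 and N4 by a single bond. The nitrile `CCC[C:1]#[N:5]` brings two reacting atoms, C1 and N5, joined by a triple bond. C1 carries a straight propyl group, and N5 is the bare end of the molecule. Neither molecule contains a ring. The acetyl, methyl and propyl groups take no part in the bond changes and come through intact.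

The two molecules are joined at both ends of the chain. C6-N5 forms, linking the carbon with the acetyl group to the nitrile nitrogen. N4-C1 forms, linking the nitrogen with the methyl group to the carbon with the propyl group. C6-N9 and N5-C1 are triple bonds on the left of the drawing and ring bonds on the right. The product `CCC[c:1]1[n:5][c:6](C(C)=O)[n:9][n:4]1C` has a new ring of five atoms, three nitrogens and two carbons, and carries no formal charges. N5 and N9 stand bare in that ring, while C1 bears the propyl group, C6 the acetyl group and N4 the methyl group.

The geometries come from B3LYP-D3(BJ)/def2-SVP; the barriers, electronic energies in the gas phase, count from the separated molecules. At M06-2X/def2-TZVP this step's barrier is 9.6 kcal/mol, at ωB97M-V/def2-TZVP 7.4 kcal/mol: a move by -2.2 kcal/mol. In its class, 32 steps computed alike, the same change comes to -1.9 kcal/mol in the median and to between -2.3 kcal/mol and -1.3 kcal/mol in eight of ten: this step lies inside that span. For a next step of this class computed alike: add the class's median to the barrier at M06-2X/def2-TZVP and allow for 0.6 kcal/mol: in eight of ten or more of these steps the sum lay that near the barrier at ωB97M-V/def2-TZVP. For this step too the sum came within the allowance: 7.7 kcal/mol, 0.3 kcal/mol from its barrier at ωB97M-V/def2-TZVP; taken as it is, the barrier at M06-2X/def2-TZVP misses that at ωB97M-V/def2-TZVP by 2.2 kcal/mol; this step is itself among the 32 steps counted.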